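Let us begin with what the forecaster could see, and what not. It had the two drawn structures, the list of bonds that change, the level and the medium. It had no number from any calculation. You have the same drawings in front of you: the reactant `C[CH:5]=[C:9]=[C:4](N)[OH:3]` and the product `C[CH:5]([C:9]#[C:4]N)[OH:3]`.

What do the drawings alone tell you? In the reactant, O3 is bonded to C4, which also bears the amino group, and C9 stands between C4 and C5 with a double bond to each. C5 carries a methyl group and a hydrogen. In the product, O3 is bonded to C5. C5-O3 forms, and O3-C4 breaks. C5-C9 drops to a single bond. C9-C4 is drawn double in the reactant and triple in the product. The reacting atoms O3, C4, C9 and C5 form a ring of four atoms at the transition state.

How did the forecast go from there? The forecaster pictured the hydroxyl group shifting as an intact unit, and it thought that both carbon-oxygen bonds would change at once. The forecaster held that such a shift of a heteroatom should be electronically unfavourable, so it expected the barrier to be high. The forecaster reasoned that the amino group would support the carbon giving up oxygen, and it thought that the methyl group would help the carbon receiving it. The forecaster argued that a strong carbon-oxygen bond would still have to stretch while the new one was only partly made. On geometry, the forecaster pictured oxygen bridging both carbons through two partial bonds, and it expected the breaking bond to be somewhat the shorter of the two. The forecaster inferred that the transition state should be central.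

Now the calculation. The saddle point shows lengths of 2.15 Å for C5-O3 and 2.05 Å for O3-C4 at the transition state. A word on terms: by bond order is meant the Wiberg bond order in the IAO basis, by charge the IAO charge, at B3LYP-D3(BJ)/def2-SVP on the data set's geometries. The calculation gives a bond order of 0.35 for C5-O3 at the transition state and a bond order of 0.36 for O3-C4. The two carbon-carbon bonds of the ring show a bond order of 1.49 for C5-C9 and a bond order of 2.12 for C9-C4. On how far each carbon-oxygen bond has come: C5-O3 has made 35% of its change in bond order, and O3-C4 has made 66% of its change in bond order. And the average? The calculation finds that on average the two forming and breaking bonds stand at 50% of their change in bond order.

How high is the saddle point? A convention comes before the answer: unless something else is named, an energy here is an electronic energy at B3LYP-D3/TZVP in the gas phase, and a barrier is counted from the reactant as the data set optimised it on its own. The energies are the RGD1 data set's own, at B3LYP-D3/TZVP; the set assigned the saddle point to this reaction with a trained classifier and reports no path followed from it at a DFT level; bond orders and charges are ours, at B3LYP-D3(BJ)/def2-SVP on the data set's geometries. The calculation gives a barrier of 65.2 kcal/mol in electronic energy at B3LYP-D3/TZVP in the gas phase (above the reactant as the data set optimised it on its own). Between the two sides it gives a reaction energy of 9.0 kcal/mol in electronic energy at B3LYP-D3/TZVP in the gas phase (between the molecules of the two sides, each as the data set optimised it on its own). For the back reaction it gives a reverse barrier of 56.2 kcal/mol in electronic energy at B3LYP-D3/TZVP in the gas phase (above the product as the data set optimised it on its own).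

That leaves the verdicts, one by one. On the forming bond: the blind forecast of 2.05 Å for C5-O3 at the transition state came out 0.10 Å too short, which counts as a hit. On the breaking bond: the forecast of 1.90 Å for O3-C4 came out 0.15 Å too short, which counts as a hit. On where the saddle point stands: the blind forecast that the transition state would be central holds: the saddle point is central. On the energy: the blind forecast of 45.0 kcal/mol for the barrier in electronic energy at B3LYP-D3/TZVP in the gas phase (above the reactant as the data set optimised it on its own) came out 20.2 kcal/mol too low.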